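Look at the drawing before you think about energies. Here is the propyl member: `CCC[S@@:6]([CH2:5][CH:2]=[CH2:3])=[O:9]>>CCC[S:6][O:9][CH2:3][CH:2]=[CH2:5]`. Sulfur S6 carries the oxygen O9, a propyl chain and an allyl unit, bonded through C5, with C2 in the middle and C3 at its far end. The other member is `[CH2:3]=[CH:2][CH2:5][S@:6](=[O:9])c1ccc(C(=O)OC)cc1`, where a 4-(methoxycarbonyl)phenyl group stands on S6 in place of the propyl chain. What has been changed? One group, and it sits on an atom that loses a bond.

Which bonds must change? C5-S6 breaks and C3-O9 forms, and the reacting atoms make a ring of five atoms at the transition state. In the same step C2-C5 rises to a double bond, and C3-C2 and S6-O9 each drop to a single bond.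

What might the structures alone lead you to? The forecaster reasoned that electron density would gather on the sulfur-oxygen unit as C5-S6 loosened. It thought a propyl chain would give that density nowhere to go. The forecaster reasoned that an aryl ring with a para ester could accept density from sulfur. It judged that the transition state would gain more from this than the reactant. The forecaster expected the 4-(methoxycarbonyl)phenyl member to have the lower barrier, and it guessed a size for the gap.

Unless something else is named, barriers are counted from the reactant at its lowest located minimum and given in electronic energy, in the gas phase, at ωB97M-V/def2-TZVP//B3LYP-D3(BJ)/def2-SVP. On the order of the two members: the blind forecast that the 4-(methoxycarbonyl)phenyl member would have the lower barrier holds: the barrier in electronic energy above the reactant at its lowest located minimum at ωB97M-V/def2-TZVP//B3LYP-D3(BJ)/def2-SVP in the gas phase for the 4-(methoxycarbonyl)phenyl member, 23.9 kcal/mol, is lower than that for the propyl member, 26.3 kcal/mol. The blind forecast of 2.5 kcal/mol for the gap by which the 4-(methoxycarbonyl)phenyl member would lie below the other, both barriers taken in electronic energy above the reactant at its lowest located minimum at ωB97M-V/def2-TZVP//B3LYP-D3(BJ)/def2-SVP in the gas phase, came out 0.1 kcal/mol too large, which counts as a hit. Side by side, the barrier in electronic energy above the reactant at its lowest located minimum at ωB97M-V/def2-TZVP//B3LYP-D3(BJ)/def2-SVP in the gas phase of the propyl member lies 2.4 kcal/mol above that of the 4-(methoxycarbonyl)phenyl member.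

Now open the two transition states. The bond orders are of Wiberg's kind, in the IAO basis and the charges are IAO charges, at B3LYP-D3(BJ)/def2-SVP. The group stands on S6. The bond to ask about next is C5-S6, and its partner is C3-O9. How far has each come? C5-S6 is further along than C3-O9 at the transition state of the propyl member. And with the aryl group on S6? At the transition state of the 4-(methoxycarbonyl)phenyl member, C3-O9 is less advanced than C5-S6. Set the two members against each other, atom by atom: the two members are about the same in the share of its change in bond order that C3-O9 has made, the share of its change in bond order that C5-S6 has made, the charge on C3, the charge on C5 and the charge on O9, all at the transition state. Where on the path do they stand? The transition state is central in both members.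

Now look at S6, the atom that carries the change. The charge on S6 at the transition state of the 4-(methoxycarbonyl)phenyl member, 0.71 e, is more positive than that at the transition state of the propyl member, 0.65 e.

Where does the step end? The reaction energy in electronic energy between the reactant and the product, each at its lowest located minimum at ωB97M-V/def2-TZVP//B3LYP-D3(BJ)/def2-SVP in the gas phase for the propyl member, 1.4 kcal/mol, is higher than that for the 4-(methoxycarbonyl)phenyl member, 0.0 kcal/mol.

Finally, compare the barriers from the method that supplied the geometries: the barrier in electronic energy above the reactant at its lowest located minimum at B3LYP-D3(BJ)/def2-SVP in the gas phase for the propyl member, 13.5 kcal/mol, is higher than that for the 4-(methoxycarbonyl)phenyl member, 10.9 kcal/mol.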